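Which bonds change across `COCC[S:8][O:2][CH2:9][C:5]#[CH:6]>>COCC[S@@:8]([CH:6]=[C:5]=[CH2:9])=[O:2]`?

C6-S8 has to be made and C9-O2 has to be broken. As drawn, from left to right, this step is a [2,3]-sigmatropic rearrangement of a propargylic sulfenate to an allenyl sulfoxide. On the left stands the reactant, an open chain: S8 carries a methoxyethyl group and O2, O2 is joined to the methylene carbon C9, and C9 is joined to C5, which is triple-bonded to the terminal carbon C6, bearing one hydrogen. On the right stands the product, in which S8 bears O2, C6 and the methoxyethyl group and is drawn as a stereocentre of defined configuration. O2-S8 rises to a double bond, and O2 has no bond to carbon on this side. C5-C9 rises to a double bond. C6-C5, a triple bond in the reactant, is a double bond in the product. C6, C5 and C9 make up the allene, with C9 as its methylene end and C5 carrying no hydrogen. At the transition state the reacting atoms S8, O2, C9, C5 and C6 form a ring of five atoms.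

One set of geometries, optimised at B3LYP-D3(BJ)/def2-SVP, serves both levels; each reaction energy is taken between the reactant and the product, each at its lowest located minimum; the comparison is of electronic energies in the gas phase. The reaction energy of this step is 3.1 kcal/mol at B3LYP-D3(BJ)/def2-SVP, -8.8 kcal/mol at B3LYP-D3(BJ)/def2-TZVP: the reaction energy shifts by -11.9 kcal/mol; so the reaction energy changes sign with the level. In this class, with 89 steps counted, the median shift is -11.8 kcal/mol, with eight of ten between -12.8 kcal/mol and -11.3 kcal/mol; this step is among those counted and lies inside that span. Given a further step of the class, the estimate of the reaction energy at B3LYP-D3(BJ)/def2-TZVP is the value at B3LYP-D3(BJ)/def2-SVP less 11.8 kcal/mol, with a margin of 1.0 kcal/mol, that span's farthest reach from its median; such a margin covers the move from one level to the other and says nothing of the error left at the second. This step by the rule: 3.1 kcal/mol less 11.8 kcal/mol comes to -8.7 kcal/mol; at B3LYP-D3(BJ)/def2-TZVP the calculation gives -8.8 kcal/mol, a gap of 0.1 kcal/mol, inside the margin.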